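In `[H]/N=[CH:9]\[C:4](N)=[C:2](\N)[N:5](N)N>>N[C:4]#[C:2]N.[H]/N=[CH:9]\[N:5](N)N` one bond has to be made: N5-C9 forms. Two bonds have to be broken: C4-C9 breaks, and N5-C2 breaks. A carbon-nitrogen bond forms, a carbon-carbon bond breaks, a carbon-nitrogen bond breaks and a carbon-carbon double bond becomes a triple bond: this step and the other members of its class, steps that start from one molecule, taken from a public data set and computed anew, share this pattern of bonds. The class takes in which changing bonds share an atom and leaves out all else in a structure; in size the members go up to 10 non-hydrogen atoms. The single reactant is an open chain built on the C2-C4 double bond. C4 carries an amino group and the carbon C9, while C2 carries an amino group and the nitrogen N5. C9 is the carbon of an imine group: it bears one hydrogen and a double bond to a nitrogen that bears one hydrogen of its own. N5 has no hydrogen; its two further substituents are amino groups, and it is the central atom of a chain of three nitrogens. The imine group and the N5 group stand on neighbouring carbons of the double bond, and C4 and C2 lie between the two atoms that become bonded. At the saddle point the reacting atoms C2, C4, C9 and N5 form a ring of four atoms. The one molecule gives two products. C2-C4 rises to a triple bond in `N[C:4]#[C:2]N`, an alkyne with an amino group at either end. In the other product, `[H]/N=[CH:9]\[N:5](N)N`, the new N5-C9 bond joins the imine carbon directly to the nitrogen that bears the two amino groups. The geometries come from B3LYP-D3(BJ)/def2-SVP; the barriers, electronic energies in the gas phase, count from the minimum at the reactant end of the path. Between M06-2X/def2-TZVP and ωB97M-V/def2-TZVP this step's barrier moves by -2.0 kcal/mol: from 84.0 kcal/mol to 82.0 kcal/mol. Of its class 56 steps are computed alike: for them that move has a median of -1.4 kcal/mol, and eight of ten lie between -2.4 kcal/mol and -0.4 kcal/mol: this step lies inside that span. An estimate for a next step of the class computed alike: its barrier at M06-2X/def2-TZVP and the class's median on top, 1.0 kcal/mol either way, for the barrier at ωB97M-V/def2-TZVP; eight of ten or more of the counted steps bear that out. This step's own two misses: 2.0 kcal/mol with nothing added, 0.6 kcal/mol with the median added (82.6 kcal/mol against 82.0 kcal/mol); the second is within the allowance. This step is one of the 56 steps counted.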